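How do these two molecules become one ring, and how high is the climb on the way?

Good question, so let us take it slowly and start at the reactant end, with the drawing itself: `C/[CH:4]=[N+:5](/C)[O-:1].C[C:8]#[C:6]CC#N>>C[C@H:4]1[N:5](C)[O:1][C:6](CC#N)=[C:8]1C`. On the left stand two separate molecules. In the one that holds oxygen, C4 carries a methyl group and a hydrogen and is double-bonded to N5. N5 carries a methyl group as well and a formal positive charge, and O1, bonded to N5, carries the formal negative charge. In the other molecule, C8 and C6 are joined by a triple bond; C8 carries a methyl group, and C6 carries a methylene group that leads on to the cyano group. The step drawn here, read from left to right, is a 1,3-dipolar cycloaddition of a nitrone to an alkyne.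

Now read the right side. Two bonds form, C4-C8 and O1-C6. The atoms C4, N5, O1, C6 and C8 make up a ring of five atoms there, and the formal charges are gone. C4-N5 drops to a single bond. C8-C6 is a triple bond on the left and a double bond on the right. C4 is a stereocentre in the drawn ring, with its methyl group and its hydrogen, and the methylene group with its cyano group stays on C6.

The drawing tells us this much; the rest needs the calculation, and two conventions go with its numbers. Unless something else is named, an energy here is an electronic energy at B3LYP-D3(BJ)/def2-SVP in the gas phase and a barrier is counted from the complex of the two partners. Bond orders are Wiberg bond orders in the IAO basis and charges are IAO charges.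

Let us look at the pairs C4 and C8, O1 and C6. Where do they stand at the opening of the stretch in which C4-C8 and O1-C6 change?

At 2% of the stretch of the path in which the bonds change, the electronic energy at B3LYP-D3(BJ)/def2-SVP in the gas phase is 12.2 kcal/mol above the complex of the two partners, with C4-C8 at 2.72 Å (bond order 0.05), O1-C6 at 2.46 Å (0.06).

Now to the saddle point itself. Where does the transition state lie?

The transition state lies at 41% of the stretch of the path in which the bonds change. And how far have the bond changes come there? Judged by how far the bond changes have come at the transition state, 31% on average (under 40% early, over 60% late), the transition state is early; the per cent of the stretch says where it lies on the way, which is another measure.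

How high is that saddle point? The calculation gives a 20.7 kcal/mol barrier at B3LYP-D3(BJ)/def2-SVP in the gas phase, in electronic energy, above the complex of the two partners. Beside it stands a 22.8 kcal/mol barrier at ωB97M-V/def2-TZVP//B3LYP-D3(BJ)/def2-SVP in the gas phase, in electronic energy, above the complex of the two partners. The path runs in one stage.

Take C4-C8 and O1-C6 once again, on the other side of the transition state. What lengths and bond orders do they reach there?

At 96% of the stretch of the path in which the bonds change, the electronic energy at B3LYP-D3(BJ)/def2-SVP in the gas phase is 21.5 kcal/mol below the complex of the two partners, with C4-C8 at 1.58 Å (bond order 0.93), O1-C6 at 1.50 Å (0.93). The point at 96% of that stretch is not the path's end: its energy stands 14.5 kcal/mol above the minimum at the product end of the path. The step has a -36.0 kcal/mol reaction energy at B3LYP-D3(BJ)/def2-SVP in the gas phase, in electronic energy, between the minima at the two ends of the path.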